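`Br[C:4]#[N+:6][O-:5].O=C1C=CC(=O)N1C[CH:8]=[CH2:3]`

Let us draw the ring of five reacting atoms at the saddle point: C3, C4, N6, O5 and C8. Three of them, C4, N6 and O5, come from `Br[C:4]#[N+:6][O-:5]`, where the bromine sits on C4, the nitrogen bears the formal positive charge and the oxygen the negative one. The other two, C3 and C8, are the terminal alkene of the allyl group in `O=C1C=CC(=O)N1C[CH:8]=[CH2:3]`, which hangs by a methylene group from the imide nitrogen. We read the changes off the drawing. C4-C3 forms, and O5-C8 forms. C4-N6 drops to a double bond, and C3-C8 drops to a single bond. What we get is `O=C1C=CC(=O)N1C[C@H:8]1[O:5][N:6]=[C:4](Br)[CH2:3]1`, with the bromine still on C4 and the imide ring untouched.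

Now the energies. All stationary points were optimised at B3LYP-D3(BJ)/def2-SVP, and the other levels are single points on those geometries. How high is the barrier at the geometry's own level, and what do the two other levels make of it? A word on convention before any number goes on the board: barriers are counted from the separated molecules; unless something else is named they are given in electronic energy, in the gas phase, at B3LYP-D3(BJ)/def2-SVP.

At the geometry's own level we write down a 2.5 kcal/mol barrier in electronic energy above the separated molecules at B3LYP-D3(BJ)/def2-SVP in the gas phase. Keeping the same functional name, next to it goes a 7.4 kcal/mol barrier in electronic energy above the separated molecules at B3LYP/6-31G(d)//B3LYP-D3(BJ)/def2-SVP in the gas phase. The third entry in our column is a 5.9 kcal/mol barrier in electronic energy above the separated molecules at PBE0-D3(BJ)/def2-TZVP//B3LYP-D3(BJ)/def2-SVP in the gas phase.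

How does the product side stand against the reactants? In the same order of levels, the calculation finds a -54.7 kcal/mol reaction energy in electronic energy between the separate, relaxed molecules of the two sides at B3LYP-D3(BJ)/def2-SVP in the gas phase. Beside it we put a -53.0 kcal/mol reaction energy in electronic energy between the separate, relaxed molecules of the two sides at B3LYP/6-31G(d)//B3LYP-D3(BJ)/def2-SVP in the gas phase. Then comes a -58.2 kcal/mol reaction energy in electronic energy between the separate, relaxed molecules of the two sides at PBE0-D3(BJ)/def2-TZVP//B3LYP-D3(BJ)/def2-SVP in the gas phase.

Which way, and by how much, do the barriers differ from that of the geometry's own level? Set against B3LYP-D3(BJ)/def2-SVP, B3LYP/6-31G(d)//B3LYP-D3(BJ)/def2-SVP raises the barrier, counted from the separated molecules, by 4.8 kcal/mol, both in electronic energy in the gas phase. Set against B3LYP-D3(BJ)/def2-SVP, PBE0-D3(BJ)/def2-TZVP//B3LYP-D3(BJ)/def2-SVP raises the barrier, counted from the separated molecules, by 3.4 kcal/mol, both in electronic energy in the gas phase.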